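What sits at the reacting atoms in `c1coc([C:1]([CH:2]=[CH2:4])=[O:7])c1.C1[CH:9]=[CH:8]1>>c1coc([C:1]2=[CH:2][CH2:4][C@H:9]3C[C@H:8]3[O:7]2)c1`? You can read it straight off the drawing: C1 carries the furan ring, attached through the ring carbon next to the ring oxygen, and C1 is double-bonded to O7, while C4 is the terminal methylene of the vinyl end, double-bonded to C2. On the other side, C9 and C8 each carry one hydrogen, and a ring methylene bonded to both closes the three-membered ring.

The step drawn here, read from left to right, is a hetero-Diels-Alder reaction of a heterodiene with an alkene.

So which atoms are the heterodiene, and which the alkene? In `[CH2:4]=[CH:2][C:1](=[O:7])c1ccco1`, a vinyl ketone, you take the chain O7, C1, C2, C4 as the heterodiene; in `[CH:8]1=[CH:9]C1`, cyclopropene, C9 and C8 are the alkene carbons. Which bonds change? Two bonds form, C4-C9 and O7-C8. C4-C2, C1-O7 and C9-C8 each drop to a single bond, and C2-C1 rises to a double bond. What is new in `[CH:2]1=[C:1](c2ccco2)[O:7][C@@H:8]2C[C@@H:9]2[CH2:4]1`? You now have a ring closed through O7, C1, C2, C4, C9 and C8, and it shares C9-C8 with the three-membered ring.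

The two barriers told here count from the separated molecules; in this class two molecules meet at the saddle point; all at B3LYP-D3(BJ)/def2-SVP in the gas phase, the geometries and harmonic frequencies too. No vibration is ever at rest; what all of them keep at absolute zero is the zero-point energy, and its change enters the barrier. This step has an electronic barrier of 5.4 kcal/mol; with zero-point energy it stands at 6.9 kcal/mol: a correction of +1.5 kcal/mol. Counted over 153 of the class's steps, the correction has a median of +1.7 kcal/mol; the middle four fifths reach from +1.4 kcal/mol to +2.0 kcal/mol; the step told here lies inside that range. Adding 1.7 kcal/mol to the electronic barrier of each of these steps gave the one with zero-point energy to within 0.3 kcal/mol in at least four cases in five: the margin to keep. This step's own sum, 7.1 kcal/mol, misses the computed 6.9 kcal/mol by 0.2 kcal/mol: inside the margin.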